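Start at the reactant end of the path, before any bond has started to change, with the step as drawn: `CC(C)(C)/[CH:9]=[CH:8]/C(=[OH+])[C:4](F)=[CH2:2]>>CC(C)(C)[C@H:9]1[CH2:2][C+:4](F)C(O)=[CH:8]1`. The step drawn here, read from left to right, is a Nazarov cyclisation.

Note to self: walk the reactant from one end of the chain to the other. It is an open chain with no ring anywhere, and it carries a formal positive charge on oxygen. C2 is a terminal methylene carbon with two hydrogens, double-bonded to C4. C4 carries a fluorine atom and is joined on its other side to an unlabelled central carbon. That central carbon holds the protonated carbonyl group: a carbon-oxygen double bond, with one hydrogen on the oxygen. From there the chain goes on to C8, which bears one hydrogen and is double-bonded to C9. C9 bears one hydrogen and a tert-butyl group. So the central carbon stands between two alkene arms of two carbons each, one arm ending in C2 and the other in C9.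

Now the groups at the two chain ends. C2 has hydrogens alone, with the fluorine on its neighbour C4. C9 has the tert-butyl group directly on it, and its neighbour C8 has a hydrogen as its only substituent.

Next, what changes. C2 and C9 are the outer carbons of the chain, and the new bond C2-C9 forms between them. This is the one new bond of the step, and it closes a five-membered carbocycle made of C2, C4, the central carbon, C8 and C9. No bond breaks outright. C2-C4 drops to a single bond, and C8-C9 drops to a single bond.

Reading the product round the ring: C2 is still a methylene carbon, now sitting between C9 and C4. C9 keeps its hydrogen and its tert-butyl group and is drawn as a stereocentre, the one stereocentre of the product. C4 keeps its fluorine and now carries the formal positive charge. The central carbon bears a hydroxyl group, with its carbon-oxygen bond drawn single, and it is double-bonded to C8. The product is a cation like the reactant, with the drawn charge moved from oxygen to C4.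

Energies are electronic, at B3LYP-D3(BJ)/def2-SVP in the gas phase, counted from the minimum at the reactant end of the path; how far a bond has come means the share made of its change in Wiberg bond order between the path's two ends. This step's barrier is 18.4 kcal/mol and its reaction energy -3.3 kcal/mol. At the saddle point C2-C9 measures 2.14 Å (bond order 0.42). The forming bond has come 41% of its way at the saddle point; the 48 steps of its class computed alike show a median of 43%, eight of ten between 32% and 51%: this step lies inside that span. Cut in two at their median reaction energy, -4.2 kcal/mol, these steps part so: the half with the lower reaction energies has its saddle points at a median of 36%, the other half at 48%: in this class the bonds have come less far at the saddle points of the steps with the lower reaction energies; this step is of the half with the higher reaction energies. Beside two other classes computed alike, from the most downhill on, each with its median reaction energy and the median of how far the bonds have come at its saddle points: 258 steps of the kind a 1,3-dipolar cycloaddition of an azomethine ylide to an alkene: -43.0 kcal/mol, 27%; 90 steps of the kind a [3,3]-sigmatropic rearrangement of an allylic imidate to an amide (the Overman type): -19.1 kcal/mol, 45%; this step's own class, 48 steps: -4.2 kcal/mol, 43%. In this step's class the bonds have come within 11 points of the class's median in eight of ten or more of the steps: so much to allow for on a next step of the class; less far the lower that next step's reaction energy.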